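I start with what is drawn. The diene is `[CH2:4]=[CH:7][C:5](=[CH2:1])C`. A methyl group sits on C5, and C1 and C4 are its two methylene ends. The alkene partner is `[CH2:3]=[C:8](Cl)C(=O)OC`. C8 carries a chlorine atom and the ester group, while C3 is a plain methylene end. The product is `COC(=O)[C@]1(Cl)CC=C(C)CC1`, a ring of six atoms.

I commit to the bonds. C4-C8 forms. C1-C3 forms. C7-C5 rises to a double bond. C4-C7 drops to a single bond, C5-C1 drops to a single bond, and C8-C3 drops to a single bond. The path I follow is the endo one, with the ester carbonyl group s-cis to the reacting double bond beside it.

What would one expect without a computer? The forecaster reasoned that chlorine and ester leave the alkene short of electrons, which should bring the barrier down against an alkene without such groups. It thought that the methyl group would help a little from the diene side. The forecaster judged that the quaternary C8 and the endo shape would cost something in return. For the reaction energy the forecaster reasoned that two sigma bonds replace two pi bonds, so the step should release much energy. It expected the quaternary carbon to take a little of that back.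

Now I need a convention: what follows is electronic energy at ωB97M-V/def2-TZVP on geometries from B3LYP-D3(BJ)/def2-SVP in the gas phase wherever nothing else is named, with each barrier counted from the separated molecules. For the climb I find a 16.5 kcal/mol barrier in electronic energy above the separated molecules at ωB97M-V/def2-TZVP//B3LYP-D3(BJ)/def2-SVP in the gas phase. The blind forecast of 17.0 kcal/mol for the barrier in electronic energy above the separated molecules at ωB97M-V/def2-TZVP//B3LYP-D3(BJ)/def2-SVP in the gas phase lies 0.5 kcal/mol over the calculated value and counts as a hit. On the energy of the whole step, the blind forecast of -37.0 kcal/mol for the reaction energy in electronic energy between the separate, relaxed molecules of the two sides at ωB97M-V/def2-TZVP//B3LYP-D3(BJ)/def2-SVP in the gas phase lies 13.1 kcal/mol over the calculated value.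

Next, the kind of energy. Zero-point energy is the vibrational energy that a molecule keeps even in its lowest vibrational state. Going from electronic energy to electronic energy with zero-point energy at B3LYP-D3(BJ)/def2-SVP in the gas phase raises the barrier, counted from the separated molecules, by 1.4 kcal/mol. One kind further, going from electronic energy to enthalpy at B3LYP-D3(BJ)/def2-SVP in the gas phase moves the barrier, counted from the separated molecules, by 0.9 kcal/mol, which counts as about the same. Then comes a 31.0 kcal/mol barrier in free energy (harmonic, 1 atm) above the separated molecules at ωB97M-V/def2-TZVP//B3LYP-D3(BJ)/def2-SVP in the gas phase. With the low modes treated differently I get a 31.5 kcal/mol barrier in free energy (low modes after Grimme, 1 atm) above the separated molecules at ωB97M-V/def2-TZVP//B3LYP-D3(BJ)/def2-SVP in the gas phase. Changing the standard state leaves a 29.1 kcal/mol barrier in free energy (harmonic, 1 M) above the separated molecules at ωB97M-V/def2-TZVP//B3LYP-D3(BJ)/def2-SVP in the gas phase.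

Finally, the starting point of the count. The two partners can form a complex, and from there the same saddle point stands as a 19.4 kcal/mol barrier in electronic energy above the complex of the two partners at ωB97M-V/def2-TZVP//B3LYP-D3(BJ)/def2-SVP in the gas phase.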